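What can be trusted before any energy is named? Start with the drawing: `Clc1ccc([CH2:3][C:5][Cl:1])cc1>>Clc1ccc(/[CH:3]=[CH:5]\[Cl:1])cc1`. On the left, C5 holds two bonds and no hydrogen: one to the chlorine Cl1, one to C3. Next door, C3 carries two hydrogens, H3 among them, and a benzene ring that has a second chlorine para to C3. On the right, the former H3 stands on C5, C3 keeps its other hydrogen and its ring, and Cl1 is still on C5. The ring and its chlorine are drawn alike on both sides. So what has to change can be named atom by atom: H3-C5 forms, H3-C3 breaks, and C3-C5 rises to a double bond. As drawn, from left to right, this step is a 1,2-shift of hydrogen in a singlet carbene.

A sceptic wants to know where any energy comes from. The saddle point and the minima on both sides were optimised at B3LYP-D3(BJ)/def2-SVP; each other level named below is a single point on those geometries. Three things are open. How high is the barrier to moving H3 from C3 to C5? Does that height depend on the level that reports it? And what does the whole step come to in energy? Unless something else is named, barriers are counted from the reactant at its lowest located minimum and given in electronic energy, in the gas phase, at B3LYP-D3(BJ)/def2-SVP.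

The differences come before the heights. What does going from the geometry's own level to the first single point do to the barrier? With B3LYP-D3(BJ)/def2-SVP as the reference, M06-2X/def2-TZVP//B3LYP-D3(BJ)/def2-SVP moves the barrier, counted from the reactant at its lowest located minimum, by no more than 0.5 kcal/mol, in electronic energy in the gas phase: the two values count as about the same. And the second single point, what does it do? With B3LYP-D3(BJ)/def2-SVP as the reference, PBE0-D3(BJ)/def2-SVP//B3LYP-D3(BJ)/def2-SVP gives a barrier, counted from the reactant at its lowest located minimum, that is 1.7 kcal/mol lower, in electronic energy in the gas phase.

Differences alone leave the heights open. How high, then, is the saddle point in each case? Level after level on the same structures (the saddle point and the minima on both sides, from B3LYP-D3(BJ)/def2-SVP), the barrier in electronic energy above the reactant at its lowest located minimum in the gas phase reads 9.5 kcal/mol at B3LYP-D3(BJ)/def2-SVP, 9.0 kcal/mol at M06-2X/def2-TZVP and 7.8 kcal/mol at PBE0-D3(BJ)/def2-SVP.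

One question remains, and it concerns the two ends of the step, the carbene on the left and the product on the right. What lies between them, taken in the same order of levels? From the geometry's own level comes a -64.6 kcal/mol reaction energy in electronic energy between the reactant and the product, each at its lowest located minimum at B3LYP-D3(BJ)/def2-SVP in the gas phase. The first single point brings a -62.4 kcal/mol reaction energy in electronic energy between the reactant and the product, each at its lowest located minimum at M06-2X/def2-TZVP//B3LYP-D3(BJ)/def2-SVP in the gas phase. The second brings a -65.4 kcal/mol reaction energy in electronic energy between the reactant and the product, each at its lowest located minimum at PBE0-D3(BJ)/def2-SVP//B3LYP-D3(BJ)/def2-SVP in the gas phase.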